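The forecaster's first thought on seeing `N#CC[N:6]=[N+:4]=[N-:2].COC(=O)O[CH:3]=[C:9](C)C>>COC(=O)O[C@H:3]1[N:2]=[N:4][N:6](CC#N)[C:9]1(C)C` was that a five-membered ring would close in a single transition state. The step drawn here, read from left to right, is a 1,3-dipolar cycloaddition of an azide to an alkene. Partner A is `N#CC[N:6]=[N+:4]=[N-:2]`, which bears N2, N4 and N6, and partner B is `COC(=O)O[CH:3]=[C:9](C)C`, which bears C3 and C9. In the drawn product N6 is bonded to C9 and N2 is bonded to C3, so two bonds form and a ring of five atoms closes. N6 carries the cyanomethyl group, N2 is the terminal nitrogen of the azide, C9 bears two methyl groups and C3 bears the carbonate oxygen.

The forecaster reasoned that the carbonate oxygen on C3 would push electron density onto C9. It reasoned that the two methyl groups on C9 would reinforce that push and make C9 the nucleophilic carbon, but it was mistaken about the methyl groups, which polarise the π bond towards C3. The cyano group was thought to lower the empty orbital of the azide, and the forecaster mistakenly assumed that N6 would carry the larger share of that orbital, a share that in an azide belongs to the terminal nitrogen, N2. On the forecaster's premises the main interaction should join C9 and N6, so N6-C9 should be the shorter forming bond and N2-C3 should trail it. The two methyl groups should also resist the approach of N6, and the forecaster judged that this would leave the two forming bonds less uneven. The forecaster concluded that the transition state would be concerted and moderately asynchronous, and that it would stand about midway along the path. The carbonate was thought to be a weaker donor than a simple ether, and the alkene should therefore be kept from strong activation. The barrier should carry the cost of the approach at C9, and the forecaster reasoned that two molecules would also lose translational and rotational freedom in the free energy.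

The optimised saddle point has a single imaginary frequency of 380i cm-1, and the path runs in one stage. The calculation has N6-C9 measuring 2.21 Å at the transition state. The forecast of 2.18 Å for N6-C9 is 0.03 Å shorter than the calculated value and counts as a hit. On the oxygen-bearing side the structure has N2-C3 measuring 2.12 Å. The forecast of 2.32 Å for N2-C3 is 0.20 Å longer than the calculated value. The guess that N6-C9 would be the shorter forming bond does not hold: N2-C3 is the shorter. For scale, the ring itself shows N6-C9 measuring 1.48 Å at the product end of the path and N2-C3 measuring 1.48 Å.

For the changing bonds, the bond orders are of Wiberg's kind, in the IAO basis and the charges are IAO charges, at B3LYP-D3(BJ)/def2-SVP. The two forming bonds show N6-C9 with a bond order of 0.28 at the transition state and N2-C3 with a bond order of 0.36. Along the azide and across the alkene stand N6-N4 with a bond order of 1.39, N4-N2 with a bond order of 2.07 and C9-C3 with a bond order of 1.45. N6-C9 stands at 30% of its change in bond order, and N2-C3 stands at 37% of its change in bond order. On average the two forming bonds stand at 33% of their change in bond order. As to where on the path the saddle point lies, the blind forecast that the transition state would be central does not hold: this is an early transition state.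

Turning to the frontier orbitals, the calculation places the HOMO of partner B at -6.4 eV at B3LYP-D3(BJ)/def2-SVP beside the LUMO of partner A at -1.6 eV at B3LYP-D3(BJ)/def2-SVP. The gap from the HOMO of partner A to the LUMO of partner B at B3LYP-D3(BJ)/def2-SVP, 8.1 eV, is larger than the gap from the HOMO of partner B to the LUMO of partner A at B3LYP-D3(BJ)/def2-SVP, 4.8 eV. On the question of charge, partner A has taken up 0.15 e of charge at the transition state, and partner B has given up 0.15 e of charge at the transition state.

The energies come next, and energies are given in free energy (harmonic, 1 atm) at ωB97X-D/def2-TZVP//B3LYP-D3(BJ)/def2-SVP in the gas phase and a barrier is counted from the complex of the two partners, unless something else is named. The ring closure comes with a reaction energy of -18.4 kcal/mol in free energy (harmonic, 1 atm) between the minima at the two ends of the path at ωB97X-D/def2-TZVP//B3LYP-D3(BJ)/def2-SVP in the gas phase. The climb comes out as a barrier of 29.9 kcal/mol in free energy (harmonic, 1 atm) above the complex of the two partners at ωB97X-D/def2-TZVP//B3LYP-D3(BJ)/def2-SVP in the gas phase. The blind forecast of 27.0 kcal/mol for the barrier in free energy (harmonic, 1 atm) above the complex of the two partners at ωB97X-D/def2-TZVP//B3LYP-D3(BJ)/def2-SVP in the gas phase lies 2.9 kcal/mol under the calculated value.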